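Start with what is drawn. In `CC(=O)[C:5]#[N+:6][O-:4]` an acetyl group sits on C5, and C5 carries the triple bond to N6, which bears the formal positive charge next to the negatively charged O4. In `CN(C)[CH:3]=[CH2:2]` the dimethylamino group sits on C3, and C2 is a plain methylene end. The product `CC(=O)[C:5]1=[N:6][O:4][C@H:3](N(C)C)[CH2:2]1` is a ring of five atoms. C5-C2 forms and O4-C3 forms. C5-N6 drops to a double bond, and C2-C3 drops to a single bond.

The forecaster reasoned that the amino group pushes electron density onto the methylene end of the alkene. It reasoned that the acetyl group makes the dipole carbon the electrophilic site, so that the two carbons should pair up well. The forecaster expected this pairing to bring the barrier below that of an unactivated alkene, while the lost conjugation of the amine with the double bond would cost a little. For the reaction energy, the forecaster argued that two pi bonds are traded for two sigma bonds, and that the new carbon-nitrogen double bond conjugated with the acetyl group should add some stabilisation.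

Now to the energies, with one convention to set: unless something else is named, an energy here is an electronic energy at ωB97M-V/def2-TZVP on geometries from B3LYP-D3(BJ)/def2-SVP in the gas phase, and a barrier is counted from the separated molecules. For this saddle point the calculation finds a 3.7 kcal/mol barrier in electronic energy above the separated molecules at ωB97M-V/def2-TZVP//B3LYP-D3(BJ)/def2-SVP in the gas phase. The blind forecast of 11.0 kcal/mol for the barrier in electronic energy above the separated molecules at ωB97M-V/def2-TZVP//B3LYP-D3(BJ)/def2-SVP in the gas phase came out 7.3 kcal/mol too high. The ring closure itself has a reaction energy in electronic energy between the separate, relaxed molecules of the two sides at ωB97M-V/def2-TZVP//B3LYP-D3(BJ)/def2-SVP in the gas phase that comes to -55.9 kcal/mol. As to that energy, the blind forecast of -42.0 kcal/mol for the reaction energy in electronic energy between the separate, relaxed molecules of the two sides at ωB97M-V/def2-TZVP//B3LYP-D3(BJ)/def2-SVP in the gas phase came out 13.9 kcal/mol too high.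

The same saddle point can be quoted in other kinds of energy. Adding zero-point energy leads to a 4.5 kcal/mol barrier in electronic energy with zero-point energy above the separated molecules at ωB97M-V/def2-TZVP//B3LYP-D3(BJ)/def2-SVP in the gas phase. Next comes a 4.2 kcal/mol barrier in enthalpy above the separated molecules at ωB97M-V/def2-TZVP//B3LYP-D3(BJ)/def2-SVP in the gas phase. The free energy of activation is the difference in free energy between the saddle point and the starting molecules, with thermal and entropy terms counted in at a chosen temperature and standard state. Here it appears as a 16.2 kcal/mol barrier in free energy (harmonic, 1 atm) above the separated molecules at ωB97M-V/def2-TZVP//B3LYP-D3(BJ)/def2-SVP in the gas phase. With the soft vibrations handled differently, one gets a 17.3 kcal/mol barrier in free energy (low modes after Grimme, 1 atm) above the separated molecules at ωB97M-V/def2-TZVP//B3LYP-D3(BJ)/def2-SVP in the gas phase. Changing the standard state leaves a 14.3 kcal/mol barrier in free energy (harmonic, 1 M) above the separated molecules at ωB97M-V/def2-TZVP//B3LYP-D3(BJ)/def2-SVP in the gas phase.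

Then the method: with the saddle point and the minima on both sides kept as optimised at B3LYP-D3(BJ)/def2-SVP, the barrier in electronic energy above the separated molecules in the gas phase comes to -2.0 kcal/mol at B3LYP-D3(BJ)/def2-SVP, 3.0 kcal/mol at B3LYP/6-31G(d), 2.3 kcal/mol at M06-2X/6-311+G(d,p), 1.2 kcal/mol at M06-2X/6-31G(d) and 3.7 kcal/mol at ωB97M-V/def2-TZVP. One of these steps in detail: set against B3LYP-D3(BJ)/def2-SVP, B3LYP/6-31G(d)//B3LYP-D3(BJ)/def2-SVP raises the barrier, counted from the separated molecules, by 5.1 kcal/mol, both in electronic energy in the gas phase.

Last, the surroundings. For the polar medium, going from the gas phase to the SMD (solvation model based on density) continuum model of acetonitrile at B3LYP-D3(BJ)/def2-SVP, in electronic energy, raises the barrier, counted from the separated molecules, by 1.4 kcal/mol. For the unpolar one, going from the gas phase to the SMD (solvation model based on density) continuum model of toluene at B3LYP-D3(BJ)/def2-SVP, in electronic energy, raises the barrier, counted from the separated molecules, by 1.3 kcal/mol.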